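Which bonds have to be made and broken in `CC[C:3]1=[CH:6][CH:10]=[CH:7][CH2:5][S:1](=O)(=O)[CH2:9]1>>CC[C:3](/[CH:6]=[CH:10]\[CH:7]=[CH2:5])=[CH2:9].O=[S:1]=O`?

The step drawn here, read from left to right, is a cheletropic loss of sulfur dioxide from a 2,7-dihydrothiepine 1,1-dioxide to a hexa-1,3,5-triene whose middle double bond is cis along the chain.

Two bonds break, C5-S1 and C9-S1, and both belong to the sulfur atom S1. No bond forms between atoms that are apart in the reactant: the other changes lie along the carbon chain.

What sits at these atoms in the reactant? The seven-membered ring runs S1, C5, C7, C10, C6, C3, C9 and back to S1. S1 carries two oxygens, each by a double bond. C5 and C9 are methylene carbons, C5 joined to C7 and C9 joined to C3. C3 bears an ethyl group and is drawn double to C6, and C7 is drawn double to C10.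

What is new in the products? C5-C7 rises to a double bond, C10-C6 rises to a double bond, and C3-C9 rises to a double bond. C7-C10 drops to a single bond, and C6-C3 drops to a single bond. C5 and C9 are now the methylene ends of the triene, and S1 leaves with its two oxygens as sulfur dioxide.

Both barriers are electronic energies in the gas phase, counted from the reactant at its lowest located minimum, on geometries from B3LYP-D3(BJ)/def2-SVP.

At M06-2X/def2-TZVP this step's barrier is 34.7 kcal/mol, at ωB97M-V/def2-TZVP 37.3 kcal/mol: a move by +2.6 kcal/mol. The moves of 137 steps computed alike in its class have the median +2.7 kcal/mol; eight of ten of those steps lie between +2.5 kcal/mol and +3.0 kcal/mol: this step lies inside that span. The barrier at ωB97M-V/def2-TZVP of a next step computed alike is estimated by its barrier at M06-2X/def2-TZVP with the class's median added, give or take 0.3 kcal/mol: it held in eight of ten or more of these steps. This step's own barriers, 34.7 kcal/mol at M06-2X/def2-TZVP and 37.3 kcal/mol at ωB97M-V/def2-TZVP, differ by 2.6 kcal/mol; counting the median in, the sum is 37.4 kcal/mol, the distance 0.1 kcal/mol: within the allowance. The 137 steps counted include this step.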